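`COc1ccccc1[C+]([CH:6]=[CH2:7])[CH:9]=[CH2:8]>>COc1ccccc1C1=[CH:9][CH2:8][CH2:7][CH+:6]1`

`c1cc([C+]([CH:6]=[CH2:7])[CH:9]=[CH2:8])co1>>c1cc(C2=[CH:9][CH2:8][CH2:7][CH+:6]2)co1`

The two reactions drawn here belong to one class: read from left to right, each is a 4 pi electrocyclic ring closure of a pentadienyl cation.

The two reactants differ in a single group: the ring substituent on the central carbon of the cation is a 2-methoxyphenyl ring in the 2-methoxyphenyl member and a furan ring, bound as 3-furyl, in the 3-furyl member. The rest of the two drawings is identical. The central carbon carries the positive charge as drawn and bears two vinyl arms: one consists of C6 and C7, the other of C9 and C8, with C7 and C8 as the terminal methylene carbons. In both members C7-C8 forms and closes the ring, and no bond breaks. C7-C6 drops to a single bond, and C9-C8 drops to a single bond. The changed group sits on the central carbon, which is bonded directly to C6 and C9 and stands two bonds from each of C7 and C8. In the 2-methoxyphenyl member, the methoxy group stands on the ring carbon adjacent to the point of attachment; in the 3-furyl member, the ring oxygen lies one carbon away from that point. Each product is a cyclopentenyl cation with a five-membered all-carbon ring. In it the former central carbon, still bearing the changed group, is double-bonded to C9, and the positive charge stands on C6.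

The level and the medium stay the same throughout: B3LYP-D3(BJ)/def2-SVP, in the gas phase; gaps of 1.0 kcal/mol or less are left uncalled; both kinds of energy are computed on one set of geometries, optimised at B3LYP-D3(BJ)/def2-SVP, with the harmonic frequencies from there; a barrier means, for both members, the height above the reactant at its lowest located minimum; zero-point-corrected means that the zero-point energy of the harmonic vibrations is added to the electronic energy. The 2-methoxyphenyl member comes to a barrier of 14.2 kcal/mol in electronic energy, the 3-furyl member to one of 16.1 kcal/mol; between the two lies a gap of 1.9 kcal/mol, the 2-methoxyphenyl member being the lower. In the zero-point-corrected energy, the 2-methoxyphenyl member has a barrier of 13.5 kcal/mol and the 3-furyl member one of 15.4 kcal/mol; between the two lies a gap of 1.9 kcal/mol, the 2-methoxyphenyl member being the lower. The 2-methoxyphenyl member's barrier moves by -0.7 kcal/mol from electronic energy to the zero-point-corrected energy, the 3-furyl member's by -0.7 kcal/mol; the gap, the 3-furyl member's barrier less the 2-methoxyphenyl member's, stays at +1.9 kcal/mol: unchanged to the tenth. Taking the counted pairs of the class together, 45 pairs of 32 reactions, the same change of the kind of energy moves a barrier by 0.6 kcal/mol in the median and a pair's gap by 0.1 kcal/mol, sizes without sign; eight of ten gaps move by 0.2 kcal/mol or less; counted over the 40 pairs whose gap is called in electronic energy: the same order in the zero-point-corrected energy in 40, the other order in none, too close to call in none; the count takes in this pair too. If a further pair of this class is in question, carry the gap over from electronic energy to the zero-point-corrected energy unchanged and allow 0.2 kcal/mol, which covers eight cases of ten; a single barrier is another matter: its median move, 0.6 kcal/mol, is at least twice the gap's, 0.1 kcal/mol; these numbers are on the change of the kind of energy alone, not on how true the harmonic treatment is. This pair's gap moves by 0.0 kcal/mol, within the allowance of 0.2 kcal/mol; and the order stands: the lower barrier is the 2-methoxyphenyl member's in electronic energy and in the zero-point-corrected energy.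

How often such an estimate holds was counted on some computed cases of the class; for further cases it may hold less often.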